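How much does the barrier for joining these two molecules depend on the level of theory you pick?

Let us begin with the drawing, `O=[C:7]=[CH:1]F.O=[C:2]=[CH:9]C(F)(F)F>>O=[C:7]1[C@H:1](F)[C:2](=O)[C@@H:9]1C(F)(F)F`. In `O=[C:7]=[CH:1]F`, C1 carries a fluorine and a hydrogen and is double-bonded to C7, a carbon that also holds an oxygen. In `O=[C:2]=[CH:9]C(F)(F)F`, C9 carries a trifluoromethyl group and a hydrogen and is double-bonded to C2, a carbon that also holds an oxygen. The fluorine therefore sits on one reacting carbon and the trifluoromethyl group on another, and each of these two carbons is bonded to a carbonyl carbon of its own molecule. Two bonds form, C1-C2 and C7-C9. C1-C7 drops to a single bond, and so does C9-C2. In the product `O=[C:7]1[C@H:1](F)[C:2](=O)[C@@H:9]1C(F)(F)F`, C7, C1, C2 and C9 make a four-membered ring with two carbonyl groups, the fluorine on C1 and the trifluoromethyl group on C9.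

As drawn, from left to right, this step is a [2+2] cycloaddition of two ketenes to a cyclobutane-1,3-dione.

Now to your question. The saddle point and the minima on both sides were optimised at B3LYP-D3(BJ)/def2-SVP, and each other level here is a single point on those geometries. What does each of those levels do to the barrier, and in which direction? And what are the barriers themselves? One convention comes before any number: unless something else is named, an energy here is an electronic energy at B3LYP-D3(BJ)/def2-SVP in the gas phase, and a barrier is counted from the separated molecules.

We begin with the two levels that keep the basis set of the geometry's own level. In the calculation, going from B3LYP-D3(BJ)/def2-SVP to B3LYP/def2-SVP//B3LYP-D3(BJ)/def2-SVP, in electronic energy in the gas phase, raises the barrier, counted from the separated molecules, by 4.2 kcal/mol. Staying on that basis set, going from B3LYP-D3(BJ)/def2-SVP to ωB97X-D/def2-SVP//B3LYP-D3(BJ)/def2-SVP, in electronic energy in the gas phase, raises the barrier, counted from the separated molecules, by 3.2 kcal/mol. Now the basis set changes as well, and going from B3LYP-D3(BJ)/def2-SVP to M06-2X/6-311+G(d,p)//B3LYP-D3(BJ)/def2-SVP, in electronic energy in the gas phase, raises the barrier, counted from the separated molecules, by 3.6 kcal/mol. The last level brings another basis set again, and going from B3LYP-D3(BJ)/def2-SVP to ωB97M-V/def2-TZVP//B3LYP-D3(BJ)/def2-SVP, in electronic energy in the gas phase, raises the barrier, counted from the separated molecules, by 4.1 kcal/mol.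

With the shifts in hand, we can take the barriers themselves in that order of levels. The geometry's own level is our reference point, with a 9.9 kcal/mol barrier in electronic energy above the separated molecules at B3LYP-D3(BJ)/def2-SVP in the gas phase. The first single point on our list gives a 14.1 kcal/mol barrier in electronic energy above the separated molecules at B3LYP/def2-SVP//B3LYP-D3(BJ)/def2-SVP in the gas phase. The second gives a 13.1 kcal/mol barrier in electronic energy above the separated molecules at ωB97X-D/def2-SVP//B3LYP-D3(BJ)/def2-SVP in the gas phase. The third comes out at a 13.6 kcal/mol barrier in electronic energy above the separated molecules at M06-2X/6-311+G(d,p)//B3LYP-D3(BJ)/def2-SVP in the gas phase. The fourth completes the list with a 14.1 kcal/mol barrier in electronic energy above the separated molecules at ωB97M-V/def2-TZVP//B3LYP-D3(BJ)/def2-SVP in the gas phase.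

Now the other end of the step, where the product is set against the two starting molecules. Again we begin at the geometry's own level, with a reaction energy of -33.0 kcal/mol in electronic energy between the separate, relaxed molecules of the two sides at B3LYP-D3(BJ)/def2-SVP in the gas phase. The levels then come in the order you have just seen. The calculation yields a reaction energy of -28.3 kcal/mol in electronic energy between the separate, relaxed molecules of the two sides at B3LYP/def2-SVP//B3LYP-D3(BJ)/def2-SVP in the gas phase. Next stands a reaction energy of -38.7 kcal/mol in electronic energy between the separate, relaxed molecules of the two sides at ωB97X-D/def2-SVP//B3LYP-D3(BJ)/def2-SVP in the gas phase. After it comes a reaction energy of -30.9 kcal/mol in electronic energy between the separate, relaxed molecules of the two sides at M06-2X/6-311+G(d,p)//B3LYP-D3(BJ)/def2-SVP in the gas phase. The list closes with a reaction energy of -31.9 kcal/mol in electronic energy between the separate, relaxed molecules of the two sides at ωB97M-V/def2-TZVP//B3LYP-D3(BJ)/def2-SVP in the gas phase.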